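Question: for the endo cycloaddition of `[CH2:6]=[C:1](Br)[CH:5]=[O:8]` to `[CH:3]1=[CH:2]OCC1`, which bonds change, and what number is meant when the barrier of this step is quoted?

Answer. Two bonds form: C6-C3 is a new bond between the methylene end of the bromo aldehyde and the ring carbon of the dihydrofuran that carries no oxygen, and O8-C2 is a new bond between the aldehyde oxygen and the ring carbon next to the ring oxygen. Within the bromo aldehyde, C6-C1 drops to a single bond, C5-O8 drops to a single bond, and C1-C5 rises to a double bond. In the other partner, C3-C2 drops to a single bond. No bond breaks outright. The labelled equation is `Br[C:1](=[CH2:6])[CH:5]=[O:8].C1C[CH:3]=[CH:2]O1>>Br[C:1]1=[CH:5][O:8][C@H:2]2OCC[C@H:3]2[CH2:6]1`. The reacting atoms C1, C5, O8, C2, C3 and C6 close a ring of six atoms at the transition state, and the product `Br[C:1]1=[CH:5][O:8][C@H:2]2OCC[C@H:3]2[CH2:6]1` carries the new ring joined to the old one along C2 and C3.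

How high does this one saddle point lie, and how does the answer depend on the kind of energy that is quoted? A convention comes before any value: what follows is electronic energy at ωB97M-V/def2-TZVP on geometries from B3LYP-D3(BJ)/def2-SVP in the gas phase wherever nothing else is named, with each barrier counted from the separated molecules.

On that footing the calculation finds a 14.2 kcal/mol barrier in electronic energy above the separated molecules at ωB97M-V/def2-TZVP//B3LYP-D3(BJ)/def2-SVP in the gas phase. What does the zero-point energy do to it? The answer of the frequency calculation is that going from electronic energy to electronic energy with zero-point energy at B3LYP-D3(BJ)/def2-SVP in the gas phase raises the barrier, counted from the separated molecules, by 2.1 kcal/mol. The next kind of energy yields a 15.6 kcal/mol barrier in enthalpy above the separated molecules at ωB97M-V/def2-TZVP//B3LYP-D3(BJ)/def2-SVP in the gas phase. The enthalpy of activation is the difference in enthalpy between the transition state and the reactants, that is, electronic energy plus zero-point energy plus the thermal terms at the chosen temperature.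

What happens on the way to free energy? Here going from electronic energy to free energy (harmonic, 1 atm) at B3LYP-D3(BJ)/def2-SVP in the gas phase raises the barrier, counted from the separated molecules, by 15.6 kcal/mol. The resulting value is a 29.8 kcal/mol barrier in free energy (harmonic, 1 atm) above the separated molecules at ωB97M-V/def2-TZVP//B3LYP-D3(BJ)/def2-SVP in the gas phase. Which standard state is meant still has to be said, and with the other choice the computed value is a 27.9 kcal/mol barrier in free energy (harmonic, 1 M) above the separated molecules at ωB97M-V/def2-TZVP//B3LYP-D3(BJ)/def2-SVP in the gas phase. How are the low vibrational modes handled? With that treatment changed, the same saddle point has a 28.1 kcal/mol barrier in free energy (low modes after Grimme, 1 M) above the separated molecules at ωB97M-V/def2-TZVP//B3LYP-D3(BJ)/def2-SVP in the gas phase, and at the first standard state it has a 30.0 kcal/mol barrier in free energy (low modes after Grimme, 1 atm) above the separated molecules at ωB97M-V/def2-TZVP//B3LYP-D3(BJ)/def2-SVP in the gas phase.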